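Look at the reacting atoms in `[N-:2]=[N+:8]=[O:1].CC(=O)[C:7](C)=[CH2:6]>>CC(=O)[C@@:7]1(C)[N:2]=[N:8][O:1][CH2:6]1`: C7 carries a methyl group and an acetyl group, C6 is a methylene end, and O1 and N2 are the two ends of nitrous oxide. As drawn, from left to right, this step is a 1,3-dipolar cycloaddition of nitrous oxide to an alkene. What do you have on the left? Nitrous oxide, `[N-:2]=[N+:8]=[O:1]`, is a chain of three atoms with N8 in the middle, a negative formal charge on N2 and a positive one on N8. The alkene, `[CH2:6]=[C:7](C)C(C)=O`, is a ketone with its double bond C6-C7 next to the carbonyl group. And on the right? The product, `CC(=O)[C@:7]1(C)[CH2:6][O:1][N:8]=[N:2]1`, is a neutral five-membered ring, running C7, N2, N8, O1, C6 and back to C7. Which bonds are new? O1-C6 forms, and N2-C7 forms. Which are gone? Two double bonds: O1-N8 drops to a single bond, and C6-C7 drops to a single bond.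

All energies are electronic energies in the gas phase; by reaction energy is meant the difference between the separate, relaxed molecules of the two sides; the geometries come from B3LYP-D3(BJ)/def2-SVP and stay the same at both levels. The reaction energy of this step is -7.1 kcal/mol at M06-2X/def2-TZVP, -9.4 kcal/mol at ωB97M-V/def2-TZVP: a shift of -2.3 kcal/mol. Among the 284 steps counted for this class, shifts run from -2.9 kcal/mol to -1.8 kcal/mol in eight cases of ten, with a median of -2.3 kcal/mol; this step is among those counted and lies inside that span. For a further step of this class, take 2.3 kcal/mol off its reaction energy at M06-2X/def2-TZVP to estimate the one at ωB97M-V/def2-TZVP, allowing 0.6 kcal/mol (how far that span reaches from its median); it is the shift's spread that the margin measures: how near either level comes to the true value is another matter. Worked on this step, -7.1 kcal/mol less 2.3 kcal/mol makes -9.4 kcal/mol: the value at ωB97M-V/def2-TZVP, to the tenth; the rule aside, 2.3 kcal/mol separates the value at M06-2X/def2-TZVP from the value at ωB97M-V/def2-TZVP.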